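Here is our step on the board: `CCC[C:1](c1ccc(N2C[C@H](CNC(C)=O)OC2=O)cc1)=[O:7].[IrH+:6]<-1<-2<-3<-4<-5(<-[cH]6[cH]1[cH]2[cH]3[cH-]46)[O:2]CC[NH:5]5C>>CCC[C@H:1](c1ccc(N2C[C@H](CNC(C)=O)OC2=O)cc1)[OH:7].[Ir+:6]<-1<-2<-3<-45(<-[cH]6[cH]4[cH-]3[cH]1[cH]62)[O:2]CC[N:5]5C`. We begin at the propyl end of the ketone and walk inward: the chain reaches C1, which carries O7 and a benzene ring, and at the para position of that ring sits the nitrogen of a five-membered cyclic carbamate with an acetamidomethyl arm. On the other partner we start from the methyl on N5, pass H5, follow the two-carbon bridge to O2, and reach Ir6, which also holds H6. An arrow in the drawing marks a ligand atom that lends electrons to the metal, and arrows from neighbouring carbons stand together for one side-on hold. In the starting complex Ir6 bears cyclopentadienyl and an amino alkoxide, and the whole is neutral, as the charges drawn on the metal and on its ring cancel. What happens here is the reduction of a carbonyl group by an iridium hydride and the amine bound beside it. In the drawing C1-H6 and O7-H5 form, and Ir6-H6 and N5-H5 break, and the two drawn molecules lie together as a single complex at the start and at the end. Energies and structures were obtained with a neural network potential named OrbMol v2. In the arrangement computed, the aromatic ring on C1 faces the ring ligand of Ir6.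

The forecaster had the structures, the type of step, the method and a remark on the start, but no number. It took the hydride on Ir6 as electron-rich, pushed by the anionic ring and by O2, and it took H5 as polarised and ready to pair with O7. It pictured a single concerted outer-sphere step, asynchronous, with H6 going to C1 first and H5 following late, leaving N5-H5 largely intact at the saddle. It judged C1 ordinary in electrophilicity, the para nitrogen donating a little and the carbamate carbonyl withdrawing, and it counted the contact between the aromatic ring and the cyclopentadienyl as a slight help at the saddle. It read the start as an encounter pair already in contact, with no capture cost, while unscreened charge separation at the saddle left a modest barrier. For the energy change it set the new C1-H6 and O7-H5 bonds against the strong Ir6-H6 bond and the N5-H5 bond, added nitrogen donation in the amido metal and the contact of the alcohol back to the ligand, and saw a near balance tilted slightly uphill. At the saddle it pictured Ir6-H6 only partly loosened, with H6 still far from C1.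

We take the hydride first. Ir6-H6 passes from 1.60 Å in the reactant form to 1.96 Å in the transition state. On Ir6-H6 at the saddle the forecaster named 1.74 Å, which is 0.22 Å too short. At the saddle point C1-H6 is 1.22 Å, in the product form 1.10 Å. For C1-H6 at the transition state the guess came to 1.50 Å, 0.28 Å too long. The hydride still bridges metal and carbon at the transition state, nearer to carbon, while the proton is on the move, and at the saddle point the angle Ir6-H6-C1 comes to 145°. Now we follow the proton. N5-H5 passes from 1.02 Å in the reactant form to 1.18 Å in the transition state, and the angle N5-H5-O7 measures 170° in the transition state. No length is given for O7-H5 at the saddle, where the method is less certain. O7-H5 is 0.98 Å in the product form. The heavy atoms move along with these two hydrogens. Ir6-N5 runs from 2.15 Å in the reactant form to 2.08 Å at the transition state and to 1.94 Å in the product form, and Ir6-O2 moves from 2.05 Å through 1.99 Å at the saddle to 1.96 Å. O7-C1 is 1.22 Å in the reactant form, 1.33 Å at the saddle point and 1.41 Å in the product form.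

OrbMol v2 imitates ωB97M-V/def2-TZVPD; a small network taught at that level on similar steps corrected its electronic energies. We now write the energies beside the lengths. Gas-phase electronic energy is meant, measured from the first minimum. We read an activation barrier of 24.4 kcal/mol. Only one starting arrangement and conformer of the partners was followed. On the barrier the forecaster named 9.0 kcal/mol, which is 15.4 kcal/mol too low. The second minimum sits 6.5 kcal/mol above the first, which leaves 17.9 kcal/mol for the reverse step. The electronic energies include no zero-point energy, and a hydrogen moves in this step. The forecast of 2.0 kcal/mol for the end minus the start lay 4.5 kcal/mol too low.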